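What does it cost to carry out this step, `N#Cc1cccc(/[C:11]([CH:6]=[CH2:8])=[CH:7]/[CH:5]=[CH:3]\[CH3:2])c1>>N#Cc1cccc([C:11](=[CH:6]/[CH3:8])/[CH:7]=[CH:5]\[CH:3]=[CH2:2])c1`, and what does its transition state look like?

The forecaster pictured H2 leaving the methyl carbon and travelling along the conjugated carbon chain to the distant vinyl end. Let us read the structures the same way, patiently. In the reactant C2 is a methyl carbon joined to C3, and the chain runs from C2 through C3, C5, C7, C11 and C6 to C8, seven carbons in all. C11 carries the aryl ring, which has a cyano group meta to that link. Three double bonds stand in the chain: C3-C5, C7-C11 and C6-C8. As drawn, H2-C2 breaks and H2-C8 forms. C2-C3, C5-C7 and C11-C6 each rise to a double bond, while C3-C5, C7-C11 and C6-C8 each drop to a single bond. The step drawn here, read from left to right, is a [1,7]-sigmatropic hydrogen shift.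

The forecaster reasoned that the cis geometry about C3-C5 should let the chain coil into a helix. In that coil the methyl hydrogen would reach over to the vinyl end. The forecaster argued that the cyclic array of orbitals should tolerate the twist of this path. It reasoned that the shift should therefore come comparatively easily. The forecaster judged the meta cyano group too remote to act on the moving hydrogen. The forecaster inferred a definite figure for the barrier from that ease. The forecaster reasoned that two carbon ends should give a nearly symmetric saddle point. With H2 roughly midway, the transition state should be central. The forecaster expected H2-C2 and H2-C8 to stretch to nearly the same length, and it expected the breaking bond to be slightly the longer.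

Now to the calculation. Energies are given in electronic energy at ωB97X-D/def2-SVP//B3LYP-D3(BJ)/def2-SVP in the gas phase, unless something else is named, and a barrier is counted from the reactant at its lowest located minimum. The step comes out with a barrier of 23.8 kcal/mol in electronic energy above the reactant at its lowest located minimum at ωB97X-D/def2-SVP//B3LYP-D3(BJ)/def2-SVP in the gas phase. The blind forecast of 24.0 kcal/mol for the barrier in electronic energy above the reactant at its lowest located minimum at ωB97X-D/def2-SVP//B3LYP-D3(BJ)/def2-SVP in the gas phase was 0.2 kcal/mol too high, which counts as a hit. The calculation also holds a reaction energy in electronic energy between the separate, relaxed molecules of the two sides at ωB97X-D/def2-SVP//B3LYP-D3(BJ)/def2-SVP in the gas phase that comes to 1.0 kcal/mol.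

Next comes the look of the saddle point, and one convention belongs here: bond orders are Wiberg bond orders in the IAO basis and charges are IAO charges, at B3LYP-D3(BJ)/def2-SVP. One trio of chain bonds shows a bond order of 1.37 for C2-C3 at the transition state, a bond order of 1.43 for C5-C7 and a bond order of 1.40 for C11-C6. The other trio shows a bond order of 1.44 for C3-C5, a bond order of 1.36 for C7-C11 and a bond order of 1.38 for C6-C8. The two bonds to the hydrogen show a bond order of 0.45 for H2-C8 and a bond order of 0.45 for H2-C2. H2-C8 stands at 48% of its change in bond order, and H2-C2 stands at 52% of its change in bond order. The two forming and breaking bonds have made 50% of their change in bond order on average. On the position of the saddle point, the blind forecast that the transition state would be central holds: the saddle point is central. At the transition state, H2-C2 and H2-C8 are about equally far along. Along the path the bonds change in one stage.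

The three atoms of the shift carry charges too. The moving hydrogen has a charge of 0.14 e on H2 at the reactant end of the path and a charge of 0.16 e on H2 at the transition state. The carbon it leaves has a charge of -0.39 e on C2 at the reactant end of the path and a charge of -0.33 e on C2 at the transition state. The carbon it reaches has a charge of -0.27 e on C8 at the reactant end of the path and a charge of -0.33 e on C8 at the transition state.

That leaves the distances. The reactant has an H2-C2 distance of 1.10 Å at the reactant end of the path. The saddle point has an H2-C2 distance of 1.37 Å at the transition state. The forecast of 1.42 Å for H2-C2 was 0.05 Å too long, which counts as a hit. At the other carbon the product has an H2-C8 distance of 1.11 Å at the product end of the path, and the saddle point has an H2-C8 distance of 1.37 Å at the transition state. The forecast of 1.40 Å for H2-C8 was 0.03 Å too long, which counts as a hit.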